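`CC/[CH:1]=[N+:9](/C)[O-:4].CS[C:2]#[C:6]C`

Notes to self. The bonds to make are C1-C6 and O4-C2, in this step: `CC/[CH:1]=[N+:9](/C)[O-:4].CS[C:2]#[C:6]C>>CC[C@H:1]1[N:9](C)[O:4][C:2](SC)=[C:6]1C`. No atom pair loses its bond as drawn: C1-N9 drops to a single bond, and C6-C2 goes from the triple bond on the left to the double bond on the right.

Now the two molecules, atom by atom. One is `CC/[CH:1]=[N+:9](/C)[O-:4]`: C1 carries the ethyl group and one hydrogen and is double-bonded to N9, N9 carries a methyl group and the formal positive charge, and O4, attached to N9, carries the formal negative charge. The other is `CS[C:2]#[C:6]C`: C2 carries the methylthio group, C6 carries a methyl group, and the two are joined by the triple bond. The new carbon-carbon bond joins C1 to C6, and the new carbon-oxygen bond joins O4 to C2. The drawn product is `CC[C@@H:1]1[C:6](C)=[C:2](SC)[O:4][N:9]1C`, with a ring of five atoms, running C1, N9, O4, C2, C6 and back to C1. In that ring N9 and O4 are formally neutral, C1 keeps its hydrogen and ethyl group, N9 keeps its methyl group, and C2 and C6 keep their substituents.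

The step drawn here, read from left to right, is a 1,3-dipolar cycloaddition of a nitrone to an alkyne.

Now the path. The setting, unless another is named: electronic energy, B3LYP-D3(BJ)/def2-SVP, the gas phase, with a barrier measured from the complex of the two partners. By bond order is meant the Wiberg bond order in the IAO basis. The atoms to watch are C1, C6, O4 and C2.

Where does the transition state lie? The transition state is reached at 35% of the stretch of the path in which the bonds change. With an eye on C1-C6 and O4-C2, at 35% of the stretch of the path in which the bonds change, the electronic energy at B3LYP-D3(BJ)/def2-SVP in the gas phase is 18.4 kcal/mol above the complex of the two partners, with C1-C6 at 2.11 Å (bond order 0.37), O4-C2 at 2.37 Å (0.23). The climb to that saddle point comes out as an 18.4 kcal/mol barrier at B3LYP-D3(BJ)/def2-SVP in the gas phase, in electronic energy, above the complex of the two partners. Right beside it stands a 21.5 kcal/mol barrier at ωB97M-V/def2-TZVP//B3LYP-D3(BJ)/def2-SVP in the gas phase, in electronic energy, above the complex of the two partners.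

How far have the bond changes come at the transition state? Judged by how far the bond changes have come at the transition state, 30% on average (under 40% early, over 60% late), the transition state is early; the per cent of the stretch says where it lies on the way, which is another measure.

Do C1-C6 and O4-C2 change together or one after the other? Along the path O4-C2 lags behind C1-C6. In numbers, C1-C6 has made half of its change by 42% of the stretch of the path in which the bonds change, and O4-C2 has made half of its change by 63% of that stretch. The path has a single stage.

Once more the atoms C1, C6, O4 and C2: at 97% of the stretch of the path in which the bonds change, the electronic energy at B3LYP-D3(BJ)/def2-SVP in the gas phase is 24.4 kcal/mol below the complex of the two partners, with C1-C6 at 1.54 Å (bond order 0.95), O4-C2 at 1.52 Å (0.91). At 97% of that stretch the path is not yet at its end: the energy there lies 13.8 kcal/mol above the minimum at the product end of the path. The step has a reaction energy of -38.2 kcal/mol at B3LYP-D3(BJ)/def2-SVP in the gas phase, in electronic energy, between the minima at the two ends of the path.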